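Start with the groups on the drawing: in `C[CH:9]=[O:8].C=[C:7]=[N:4]N>>C=[C:7]1[O:8][CH:9](C)[N:4]1N`, C9 is the carbonyl carbon of acetaldehyde and carries a methyl group and a hydrogen, while the second molecule is a short chain in which C7 stands between a methylene end and N4, with a double bond to each, and N4 carries an amino group. A carbon-nitrogen bond forms, a carbon-oxygen bond forms, a carbon-nitrogen double bond becomes a single bond and a carbon-oxygen double bond becomes a single bond: this pattern the step shares with the other members of its class, steps that start from two molecules, all from a public data set, all recomputed at one level. For the class it counts which bonds change and which of them share an atom, nothing else in the molecules; no member has more than 9 non-hydrogen atoms. Each molecule brings the two ends of one double bond to the reaction: C9 and O8 from the aldehyde, C7 and N4 from the chain. Two bonds form between the molecules. C9-N4 forms and joins the carbonyl carbon to the nitrogen with the amino group. O8-C7 forms and joins the carbonyl oxygen to the central carbon of the chain. C9-O8 drops to a single bond, and N4-C7 drops to a single bond. At the saddle point the reacting atoms form a ring of four atoms. New in the product `C=[C:7]1[O:8][CH:9](C)[N:4]1N` is a four-membered ring in which oxygen and nitrogen each bridge C7 and C9, with the methylene end on C7 now outside the ring. The two barriers are taken from the separated molecules; one level serves throughout, B3LYP-D3(BJ)/def2-SVP in the gas phase, for geometries and harmonic frequencies too; in this class two molecules meet at the saddle point. A barrier with zero-point energy is the electronic barrier plus the change in the energy that vibrations retain at absolute zero. This step has an electronic barrier of 34.0 kcal/mol; with zero-point energy it stands at 35.6 kcal/mol: a correction of +1.6 kcal/mol. +1.6 kcal/mol is the median correction over 46 of the class's steps, and +0.9 kcal/mol to +2.3 kcal/mol holds four in five of them; the step told here lies inside that range. The rule to carry over: electronic barrier plus 1.6 kcal/mol gives the barrier with zero-point energy, within 0.7 kcal/mol for at least four in five counted steps. Here: 35.6 kcal/mol by the sum, 35.6 kcal/mol by the calculation: 0.0 kcal/mol apart, inside the margin.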